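`[CH:5]#[N+:3][O-:1].COC(=O)[C:9]1=[CH:2]C(=O)C=CC1=O`

Exam question: how high is the barrier of the step below at each of three levels of theory, when all three use one set of optimised structures?

Begin with the groups at the reacting atoms. In the small molecule, C5 carries one hydrogen and is bonded to N3, and N3 carries O1. N3 bears the formal positive charge and O1 the formal negative one. In the partner, C9 and C2 are the two carbons of a double bond in a six-membered ring. C9 carries the methyl ester group and is bonded to one ring carbonyl carbon. C2 carries one hydrogen and is bonded to the other ring carbonyl carbon. A second carbon-carbon double bond in the ring stays untouched as drawn.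

The reaction as drawn is `[CH:5]#[N+:3][O-:1].COC(=O)[C:9]1=[CH:2]C(=O)C=CC1=O>>COC(=O)[C@:9]12C(=O)C=CC(=O)[C@H:2]1[O:1][N:3]=[CH:5]2`. As drawn, from left to right, this step is a 1,3-dipolar cycloaddition of a nitrile oxide to an alkene. Two bonds form: C5-C9 and O1-C2. They close a new five-membered ring of C9, C2, O1, N3 and C5 in the product. C9-C2 drops to a single bond, and C5-N3, drawn triple in the reactant, is drawn double in the product.

The saddle point and the minima on both sides were optimised at B3LYP-D3(BJ)/def2-SVP. At that saddle point the reacting atoms form a ring of five atoms, and the arrangement is s-cis: the oxygen of the exocyclic carbonyl group on C9 stands on the same side of its bond to C9 as the double bond C9-C2. The two remaining levels are single points on those structures. How high is the barrier at each level, and what reaction energy does each give?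

Unless the sentence names something else, read every energy as electronic energy at B3LYP-D3(BJ)/def2-SVP in the gas phase and every barrier as measured from the separated molecules. The optimised structures themselves give a barrier of 5.8 kcal/mol at B3LYP-D3(BJ)/def2-SVP in the gas phase, in electronic energy, above the separated molecules. Single points at the next level give a barrier of 8.8 kcal/mol at M06-2X/6-31G(d)//B3LYP-D3(BJ)/def2-SVP in the gas phase, in electronic energy, above the separated molecules. Single points at the remaining level give a barrier of 9.3 kcal/mol at ωB97X-D/def2-SVP//B3LYP-D3(BJ)/def2-SVP in the gas phase, in electronic energy, above the separated molecules.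

Now the reaction energies, in the same order of levels. For the optimised minima the calculation has a -34.6 kcal/mol reaction energy at B3LYP-D3(BJ)/def2-SVP in the gas phase, in electronic energy, between the separate, relaxed molecules of the two sides. The next level gives a -44.4 kcal/mol reaction energy at M06-2X/6-31G(d)//B3LYP-D3(BJ)/def2-SVP in the gas phase, in electronic energy, between the separate, relaxed molecules of the two sides. The remaining level gives a -41.3 kcal/mol reaction energy at ωB97X-D/def2-SVP//B3LYP-D3(BJ)/def2-SVP in the gas phase, in electronic energy, between the separate, relaxed molecules of the two sides.

What remains is each single-point barrier set against the barrier at the level of the optimisation. Taking the levels in that order, in electronic energy in the gas phase, the change from B3LYP-D3(BJ)/def2-SVP to M06-2X/6-31G(d)//B3LYP-D3(BJ)/def2-SVP raises the barrier, counted from the separated molecules, by 3.0 kcal/mol. For the remaining level, in electronic energy in the gas phase, the change from B3LYP-D3(BJ)/def2-SVP to ωB97X-D/def2-SVP//B3LYP-D3(BJ)/def2-SVP raises the barrier, counted from the separated molecules, by 3.5 kcal/mol.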